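Let us start from the drawing and take the atoms one at a time. One partner is the ketene `O=[C:2]=[CH:5]F`: C2 is doubly bonded both to its own oxygen and to C5, and C5 carries one fluorine and one hydrogen. The other partner is the aldehyde `COC(=O)OC[CH:9]=[O:8]`: C9 is doubly bonded to O8 and carries one hydrogen and a methylene group, and that methylene group is tied through an oxygen to a methyl carbonate group. So the fluorine stands directly on a reacting carbon, while the carbonate group stands one carbon away from C9.

What do you get at the other end? The product `COC(=O)OC[C@@H:9]1[O:8][C:2](=O)[C@H:5]1F` holds a four-membered ring. Walk round it and you meet C9, C5, C2 and O8. The fluorine is still on C5, the carbonate chain is still on C9, and C2 still carries its own oxygen, now as a carbonyl group. Which bonds does that ask for? C5-C9 forms and C2-O8 forms, so two new bonds appear. C5-C2 drops to a single bond, and C9-O8 drops to a single bond. Notice the pairing: each new bond joins an atom of the ketene to an atom of the aldehyde, carbon to carbon in one case and carbon to oxygen in the other.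

Three things are open. How high is the climb? Where along the path does the transition state lie? And do C5-C9 and C2-O8 change together or one after the other?

You need two conventions for what comes next. Energies are given in electronic energy at B3LYP-D3(BJ)/def2-SVP in the gas phase, unless something else is named, and a barrier is counted from the complex of the two partners. Also, by bond order is meant the Wiberg bond order in the IAO basis.

Now follow the path from the reactant end, and keep your eye on the two pairs of atoms that become bonded, C5 with C9 and C2 with O8. In the calculation, 30% into the stretch of the path in which the bonds change, the electronic energy at B3LYP-D3(BJ)/def2-SVP in the gas phase stands at 15.4 kcal/mol above the complex of the two partners; C5-C9 is 2.37 Å long (bond order 0.25), C2-O8 is 1.86 Å long (0.37).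

Where, then, is the transition state? The transition state comes at 30% of the stretch of the path in which the bonds change, and judged by how far the bond changes have come, the transition state is early.

How high is the climb? It comes out in the calculation as a 15.4 kcal/mol barrier in electronic energy above the complex of the two partners at B3LYP-D3(BJ)/def2-SVP in the gas phase. Beside it stands a 17.2 kcal/mol barrier in electronic energy above the complex of the two partners at ωB97M-V/def2-TZVP//B3LYP-D3(BJ)/def2-SVP in the gas phase.

What about the two new bonds, do they change together or one after the other? As computed, C5-C9 reaches half of its change at 45% of the stretch of the path in which the bonds change, and C2-O8 reaches half of its change at 38% of that stretch.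

How many stages does the path take? The path runs in one stage.

Now go to the product end and stay with the same two bonds, this time in the closed ring. On the computed path, 100% into the stretch of the path in which the bonds change, the electronic energy at B3LYP-D3(BJ)/def2-SVP in the gas phase stands at 25.5 kcal/mol below the complex of the two partners; C5-C9 is 1.59 Å long (bond order 0.92), C2-O8 is 1.39 Å long (0.97).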